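Two bonds have to be made in `O=c1o[cH:7][cH:9][cH:6][cH:2]1.CCC[CH:3]=[CH2:4]>>CCC[C@H:3]1[C@H:7]2OC(=O)[C@H:2]([CH:6]=[CH:9]2)[CH2:4]1`: C2-C4 and C7-C3, and no bond between two atoms is lost outright. The step drawn here, read from left to right, is a Diels-Alder reaction of a 2-pyrone with an alkene. The left side holds two molecules. One is the pyrone `O=c1[cH:2][cH:6][cH:9][cH:7]o1`, a six-membered ring of five carbons and one oxygen, with a carbonyl group on the carbon next to the ring oxygen. The other is the alkene `[CH2:4]=[CH:3]CCC`, a chain of five carbons with its double bond at one end. In the pyrone, C2 stands next to the carbonyl carbon and C7 next to the ring oxygen, with C6 and C9 between them; C2 and C7 each carry one hydrogen. In the alkene, C3 carries the propyl group and one hydrogen, and C4 is the methylene end. The right side holds one molecule, the bicyclic lactone `CCC[C@@H:3]1[CH2:4][C@H:2]2[CH:6]=[CH:9][C@@H:7]1OC2=O`, in which two ring carbons are joined by three bridges of two atoms each. C2 and C7 are these two carbons, and C2, C3 and C7 are drawn as stereocentres. C2-C6 drops to a single bond, C9-C7 drops to a single bond, C4-C3 drops to a single bond, and C6-C9 rises to a double bond. All energies are electronic energies in the gas phase; the geometries come from B3LYP-D3(BJ)/def2-SVP and stay the same at both levels; by reaction energy is meant the difference between the separate, relaxed molecules of the two sides. For this step the calculation gives a reaction energy of -26.3 kcal/mol at B3LYP-D3(BJ)/def2-SVP and of -20.0 kcal/mol at B3LYP-D3(BJ)/def2-TZVP: the reaction energy shifts by +6.3 kcal/mol. Among the 317 steps counted for this class, the shift has its median at +7.0 kcal/mol; +6.2 kcal/mol to +8.4 kcal/mol holds eight of ten; this step, one of those counted, lies inside that span. On a further step of the class, add 7.0 kcal/mol to its reaction energy at B3LYP-D3(BJ)/def2-SVP to estimate the one at B3LYP-D3(BJ)/def2-TZVP, allowing 1.4 kcal/mol, as far as that span reaches from the median; such a margin covers the move from one level to the other and says nothing of the error left at the second. Applied to this step, the rule turns -26.3 kcal/mol into -19.3 kcal/mol (plus 7.0 kcal/mol); at B3LYP-D3(BJ)/def2-TZVP the calculation gives -20.0 kcal/mol; the difference, 0.7 kcal/mol, is inside the margin. This step's reaction energy is better taken from ωB97M-V/def2-TZVP, which on the same geometries gives -31.1 kcal/mol.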